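`Cl[C:4]#[N+:9][O-:2].O=C(OCc1ccccc1)[CH:5]=[CH2:3]`

Two bonds have to be made here, C4-C3 and O2-C5, and the list of bonds to break is empty: `Cl[C:4]#[N+:9][O-:2].O=C(OCc1ccccc1)[CH:5]=[CH2:3]>>O=C(OCc1ccccc1)[C@H:5]1[O:2][N:9]=[C:4](Cl)[CH2:3]1`.

As drawn, from left to right, this step is a 1,3-dipolar cycloaddition of a nitrile oxide to an alkene.

Let us take the drawing slowly, one partner at a time, and keep the labels in view. In `Cl[C:4]#[N+:9][O-:2]`, C4 carries the chlorine and is drawn with a triple bond to N9. N9 bears the formal positive charge, and O2, bonded to N9, bears the formal negative one. In `O=C(OCc1ccccc1)[CH:5]=[CH2:3]`, C5 carries the ester group and is double-bonded to C3, the methylene end.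

Now the right-hand side, `O=C(OCc1ccccc1)[C@H:5]1[O:2][N:9]=[C:4](Cl)[CH2:3]1`. The ring there has five atoms. Going round it from C5 we meet O2, N9, C4 and C3. Counting atoms, the right-hand side holds exactly what the two partners bring, so nothing is lost. The chlorine stays on C4 and the ester group stays on C5. C3-C5 drops to a single bond. C4-N9 is drawn triple on the left and double on the right. The new bonds join the two ends of the unit C4, N9, O2 to the two carbons C3 and C5: C4 goes to C3, and O2 goes to C5.

Three things are open for us: where on the path the transition state lies, how high it stands, and how far the bond changes have come there.

We need two conventions on the board. Barriers are counted from the complex of the two partners; unless something else is named they are given in electronic energy, in the gas phase, at B3LYP-D3(BJ)/def2-SVP. And by bond order is meant the Wiberg bond order in the IAO basis.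

Now we turn to the path itself, and we put our eye on the pairs C4, C3 and O2, C5. At 25% of the stretch of the path in which the bonds change the electronic energy at B3LYP-D3(BJ)/def2-SVP in the gas phase is 10.8 kcal/mol above the complex of the two partners, with C4-C3 at 2.27 Å (bond order 0.24), O2-C5 at 2.49 Å (0.14).

Where does the transition state lie? The transition state lies at 26% of the stretch of the path in which the bonds change.

How high does it stand? The calculation finds a 10.9 kcal/mol barrier in electronic energy above the complex of the two partners at B3LYP-D3(BJ)/def2-SVP in the gas phase. Beside it stands a 14.1 kcal/mol barrier in electronic energy above the complex of the two partners at ωB97M-V/def2-TZVP//B3LYP-D3(BJ)/def2-SVP in the gas phase.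

How far have the bond changes come at that saddle point? Judged by how far the bond changes have come at the transition state, 21% on average (under 40% early, over 60% late), the transition state is early; the per cent of the stretch says where it lies on the way, which is another measure. The path has a single stage.

We return to the same two pairs of atoms, C4, C3 and O2, C5. At 74% of the stretch of the path in which the bonds change the electronic energy at B3LYP-D3(BJ)/def2-SVP in the gas phase is 15.7 kcal/mol below the complex of the two partners, with C4-C3 at 1.62 Å (bond order 0.90), O2-C5 at 2.01 Å (0.60). At 74% of that stretch the path is not yet at its end: the energy there lies 25.8 kcal/mol above the minimum at the product end of the path. The step has a -41.5 kcal/mol reaction energy in electronic energy between the minima at the two ends of the path at B3LYP-D3(BJ)/def2-SVP in the gas phase. This step's reaction energy is better taken from ωB97M-V/def2-TZVP, which on the same geometries gives -50.4 kcal/mol.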